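Question: for the addition of `C[N:8]=[C:4]=O` to `C[C:5](C)=[CH:6]N`, how high is the barrier, and what does each level of theory give for it when the structures are kept unchanged?

Answer. Two new bonds are needed: C4-C5 forms and N8-C6 forms. In the labelled picture, `C[N:8]=[C:4]=O.C[C:5](C)=[CH:6]N>>C[N:8]1[C:4](=O)[C:5](C)(C)[CH:6]1N`, C4 is the central carbon of the first molecule, bonded to N8 on one side and to an oxygen atom on the other. In the second molecule C5 carries two methyl groups, and C6 carries one hydrogen atom and the amino group. The double bond C5-C6 drops to a single bond, and N8-C4 drops to a single bond as well. The carbon-oxygen double bond at C4 stays as drawn. The product `C[N:8]1[C:4](=O)[C:5](C)(C)[CH:6]1N` has a ring of four atoms, in which C4 is the carbonyl carbon and N8 keeps its methyl group. At the saddle point the reacting atoms N8, C4, C5 and C6 form a ring of four atoms. This saddle point and the minima on both sides of it were optimised at B3LYP-D3(BJ)/def2-SVP in the gas phase; every other level is a single point on those structures.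

Three things are open. How high does the saddle point lie above the two molecules at the geometry's own level? What do the other levels give for it? Which way, and by how much, does each of them shift the value?

An energy needs its convention, and here barriers are counted from the separated molecules; unless something else is named they are given in electronic energy, in the gas phase, at B3LYP-D3(BJ)/def2-SVP. At the geometry's own level the calculation gives a barrier in electronic energy above the separated molecules at B3LYP-D3(BJ)/def2-SVP in the gas phase that comes to 16.3 kcal/mol.

The levels are taken by name, starting with the one that shares the basis set of the optimisation. There the single points yield a barrier in electronic energy above the separated molecules at B3LYP/def2-SVP//B3LYP-D3(BJ)/def2-SVP in the gas phase that comes to 23.2 kcal/mol. Set against the starting value, in electronic energy in the gas phase, the change from B3LYP-D3(BJ)/def2-SVP to B3LYP/def2-SVP//B3LYP-D3(BJ)/def2-SVP raises the barrier, counted from the separated molecules, by 6.9 kcal/mol.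

Next come the two levels with the other basis set. One of them leads to a barrier in electronic energy above the separated molecules at M06-2X/def2-TZVP//B3LYP-D3(BJ)/def2-SVP in the gas phase that comes to 19.7 kcal/mol. As for its shift, in electronic energy in the gas phase, the change from B3LYP-D3(BJ)/def2-SVP to M06-2X/def2-TZVP//B3LYP-D3(BJ)/def2-SVP raises the barrier, counted from the separated molecules, by 3.4 kcal/mol.

The remaining level returns a barrier in electronic energy above the separated molecules at ωB97M-V/def2-TZVP//B3LYP-D3(BJ)/def2-SVP in the gas phase that comes to 17.4 kcal/mol. For this level, in electronic energy in the gas phase, the change from B3LYP-D3(BJ)/def2-SVP to ωB97M-V/def2-TZVP//B3LYP-D3(BJ)/def2-SVP raises the barrier, counted from the separated molecules, by 1.1 kcal/mol.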